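`c1cc(C/[C:3](=[O+:4]/[O-:1])[CH2:2]c2ccncc2)ccn1>>c1cc(C/[C:3]([O:4][OH:1])=[CH:2]/c2ccncc2)ccn1`

`c1coc(C/[C:3](=[O+:4]/[O-:1])[CH2:2]c2ccco2)c1>>c1coc(C/[C:3]([O:4][OH:1])=[CH:2]/c2ccco2)c1`

Each of the two reactions drawn here, read from left to right, is a 1,4-shift of a hydrogen from the syn alkyl group of a carbonyl oxide to its end oxygen.

The single change between the two structures is the ring. The 4-pyridyl member carries a six-membered ring with one nitrogen, bound through the carbon opposite that nitrogen; the 2-furyl member carries a five-membered ring with one oxygen, bound through a carbon next to that oxygen. Each reactant is a carbonyl oxide. C3 is doubly bonded to O4, which bears the positive formal charge, and O4 is bonded to the terminal O1, which bears the negative one. C3 also carries two methylene carbons, and one of them is C2. In the 4-pyridyl member and the 2-furyl member alike, H2-C2 breaks and H2-O1 forms. C2-C3 rises to a double bond, and C3-O4 drops to a single bond. The changed group stands directly on C2, an atom that loses a bond, and an identical ring stands on the other methylene carbon, next to C3, where no bond to that carbon is made or broken. The products are vinyl hydroperoxides without formal charges: O1 bears the former H2, O4 links O1 to C3, and the ring on C2 is attached directly to the new alkene.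

The energies in both media rest on the geometries optimised in the gas phase; the kind of energy and the level stay the same throughout: electronic energy, at B3LYP-D3(BJ)/def2-SVP; a barrier means, for both members, the height above the reactant at its lowest located minimum; a gap is called only where it is larger than 1.0 kcal/mol. For the 4-pyridyl member the barrier in the gas phase is 18.7 kcal/mol, for the 2-furyl member it is 20.0 kcal/mol; the 4-pyridyl member's is the lower by 1.3 kcal/mol. The barriers in a conductor-like polarizable continuum model of acetonitrile are 20.9 kcal/mol for the 4-pyridyl member and 22.0 kcal/mol for the 2-furyl member: the 4-pyridyl member has the lower one, by 1.1 kcal/mol. Set against the gas phase, the conductor-like model of acetonitrile moves the 4-pyridyl member's barrier by +2.2 kcal/mol and the 2-furyl member's by +2.0 kcal/mol: the gap (the 2-furyl member's barrier less the 4-pyridyl member's) goes from +1.3 kcal/mol to +1.1 kcal/mol and so moves by 0.2 kcal/mol. Among 82 counted pairs that 38 reactions of the class form, a gap moves by 0.9 kcal/mol in the median where a barrier moves by 2.2 kcal/mol (sizes alone), and by 1.9 kcal/mol or less in eight pairs of ten; 54 of the pairs have a gap that is called in the gas phase: in the conductor-like model of acetonitrile the order is kept in 46 of these, turned round in 1 and too close to call in 7; this pair is among those counted. For a further pair of this class, the gap in the gas phase carries over to the conductor-like model of acetonitrile as it is, within 1.9 kcal/mol in eight cases of ten; the barriers themselves move at least twice as far: 2.2 kcal/mol in the median against 0.9 kcal/mol; the 1.9 kcal/mol comes from the spread of the gaps' moves and holds nothing of the error of the continuum model. The gap of this pair moves by 0.2 kcal/mol, which lies within the 1.9 kcal/mol of eight in ten; the order of the two holds, with the 4-pyridyl member the lower in the gas phase as in the conductor-like model of acetonitrile.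

How often such an estimate holds was counted on some computed cases of the class; for further cases it may hold less often.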